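The ring of atoms in which the bonds change can be read from the reaction as drawn, `COCC[N+:1]([B-:8](F)(F)[CH2:7][CH:4]=[CH2:9])=[CH2:6]>>COCC[N:1]([B:8](F)F)[CH2:6][CH2:9][CH:4]=[CH2:7]`. It has six members: going round from N1 come B8, C7, C4, C9 and C6, and a new bond from C6 to C9 closes the circle. C9-C6 forms and C7-B8 breaks. C4-C7 rises to a double bond, while C9-C4 and N1-C6 each drop to a single bond. At the saddle point the six atoms lie roughly as in the boat form of cyclohexane, not as in its chair form.

As drawn, from left to right, this step is a transfer of the allyl group from boron to the imine carbon within the adduct of an allylborane with an imine, over a ring of six, giving an aminoborane.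

How high is the climb to that saddle point, and which number answers the question once the kind of energy or the starting point of the count is changed?

The height needs a convention: energies are given in electronic energy at ωB97M-V/def2-TZVP//B3LYP-D3(BJ)/def2-SVP in the gas phase and a barrier is counted from the reactant at its lowest located minimum, unless something else is named. On that footing the step has a barrier that comes to 16.0 kcal/mol above the reactant at its lowest located minimum, in electronic energy at ωB97M-V/def2-TZVP//B3LYP-D3(BJ)/def2-SVP in the gas phase.

What happens when the vibrations of the molecule enter the count? The zero-point correction brings a barrier that comes to 16.4 kcal/mol above the reactant at its lowest located minimum, in electronic energy with zero-point energy at ωB97M-V/def2-TZVP//B3LYP-D3(BJ)/def2-SVP in the gas phase. The next kind of energy brings a barrier that comes to 15.4 kcal/mol above the reactant at its lowest located minimum, in enthalpy at ωB97M-V/def2-TZVP//B3LYP-D3(BJ)/def2-SVP in the gas phase.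

And the free energy? The free energy of activation is the free energy of the saddle point minus the free energy of the reactant from which the count starts. The calculation places this step at a barrier that comes to 18.8 kcal/mol above the reactant at its lowest located minimum, in free energy (harmonic, 1 atm) at ωB97M-V/def2-TZVP//B3LYP-D3(BJ)/def2-SVP in the gas phase.

Does the treatment of the low modes alter that figure? Their separate handling gives a barrier that comes to 18.0 kcal/mol above the reactant at its lowest located minimum, in free energy (low modes after Grimme, 1 atm) at ωB97M-V/def2-TZVP//B3LYP-D3(BJ)/def2-SVP in the gas phase.

What does the standard state do? With the harmonic treatment, the other standard state gives a barrier that comes to 18.8 kcal/mol above the reactant at its lowest located minimum, in free energy (harmonic, 1 M) at ωB97M-V/def2-TZVP//B3LYP-D3(BJ)/def2-SVP in the gas phase. With the separate handling of the low modes, it gives a barrier that comes to 18.0 kcal/mol above the reactant at its lowest located minimum, in free energy (low modes after Grimme, 1 M) at ωB97M-V/def2-TZVP//B3LYP-D3(BJ)/def2-SVP in the gas phase.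

From where is the count made? Only one molecule reacts here, and the path has a starting point of its own. From that point the step has a barrier that comes to 13.0 kcal/mol above the minimum at the reactant end of the path, in electronic energy at ωB97M-V/def2-TZVP//B3LYP-D3(BJ)/def2-SVP in the gas phase.

Where does the step lead?

The step has a reaction energy of -26.4 kcal/mol between the minima at the two ends of the path, in electronic energy at ωB97M-V/def2-TZVP//B3LYP-D3(BJ)/def2-SVP in the gas phase.

The geometry level has a reaction energy of -25.5 kcal/mol between the minima at the two ends of the path, in electronic energy at B3LYP-D3(BJ)/def2-SVP in the gas phase.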